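Two bonds have to be made and one broken in `CO[B:6](OC)[CH2:7]/[CH:1]=[CH:3]/Cl.FC(F)C[CH:9]=[O:5]>>CO[B:6](OC)[O:5][C@@H:9](CC(F)F)[C@@H:3](Cl)[CH:1]=[CH2:7]`: C3-C9 and B6-O5 form, and C7-B6 breaks. As drawn, from left to right, this step is an allylboration of an aldehyde.

Take the boron compound, `CO[B:6]([CH2:7]/[CH:1]=[CH:3]/Cl)OC`. B6 carries two methoxy groups and the carbon C7. C7 is joined to C1, and C1 is double-bonded to C3, which bears the chlorine. The partner, `[O:5]=[CH:9]CC(F)F`, is an aldehyde: C9 is double-bonded to O5 and bonded to a methylene, and that methylene is bonded to a carbon with two fluorines. In the drawn product, C3 keeps the chlorine and is bonded to C9, while O5 is bonded to B6 and the two methoxy groups stay on boron. C1-C7 rises to a double bond, C3-C1 drops to a single bond, and O5-C9 drops to a single bond. Walk round the atoms that take part, B6, O5, C9, C3, C1, C7 and back to B6, and the count is six. In the calculation, the transition state has these six atoms in a ring, laid out as a chair.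

For the numbers from here on, the level is B3LYP-D3(BJ)/def2-SVP in the gas phase and the energies are given in electronic energy, unless something else is named; a barrier is counted from the complex of the two partners. On the bonds, the charges are IAO charges and the bond orders are of Wiberg's kind, in the IAO basis.

Look at B6 and O5, the pair that has to join, and at C3 and C9, the other pair: 1% into the stretch of the path in which the bonds change, the electronic energy at B3LYP-D3(BJ)/def2-SVP in the gas phase stands at 5.0 kcal/mol above the complex of the two partners; C3-C9 is 2.77 Å long (bond order 0.03), B6-O5 is 2.33 Å long (0.11), C7-B6 is 1.61 Å long (0.91).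

Where does the transition state lie on the way from C7-B6 to B6-O5? The transition state comes at 51% of the stretch of the path in which the bonds change. Taking B6-O5, C3-C9 and C7-B6 as one set, judged by how far the bond changes have come, the transition state is early. Across these same bonds, along the path the bonds change in one stage.

Does B6-O5 change along with C7-B6, or do they change one after the other? Along the path B6-O5 changes before C7-B6. Around boron, B6-O5 is half changed at 43% of the stretch of the path in which the bonds change, and C7-B6 is half changed at 64% of that stretch. And the carbon side, where C3 meets C9 and C7 leaves B6? Along the path C3-C9 and C7-B6 change together.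

Which has come further at the transition state, B6-O5 or C3-C9? At the transition state, B6-O5 is further along than C3-C9. On the breaking side, B6-O5 is further along than C7-B6 at the transition state.

Back to C3, C9, B6 and C7 for the distances: 50% into the stretch of the path in which the bonds change, the electronic energy at B3LYP-D3(BJ)/def2-SVP in the gas phase stands at 13.2 kcal/mol above the complex of the two partners; C3-C9 is 2.31 Å long (bond order 0.26), B6-O5 is 1.60 Å long (0.64), C7-B6 is 1.73 Å long (0.69).

The point at 50% of that stretch is not the path's end: its energy stands 46.9 kcal/mol above the minimum at the product end of the path. For the whole step the calculation gives a -33.7 kcal/mol reaction energy in electronic energy between the minima at the two ends of the path at B3LYP-D3(BJ)/def2-SVP in the gas phase.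

How high is the barrier on the way to C3-C9 and B6-O5? The climb comes out as a 13.2 kcal/mol barrier in electronic energy above the complex of the two partners at B3LYP-D3(BJ)/def2-SVP in the gas phase. Right beside it stands a 16.2 kcal/mol barrier in electronic energy above the complex of the two partners at ωB97M-V/def2-TZVP//B3LYP-D3(BJ)/def2-SVP in the gas phase.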